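`C[CH:4]=[O:2].[H]/N=[C:9](/C)[C:1](=C)N`

Student: Acetaldehyde slots itself into a carbon-carbon bond here; which bonds change, and what does that cost?

Tutor: List the bonds by label. C1-C4 forms and C9-O2 forms, while C1-C9 breaks. The carbonyl bond C4-O2 drops to a single bond. The whole reaction reads `C[CH:4]=[O:2].[H]/N=[C:9](/C)[C:1](=C)N>>[H]/N=[C:9](/C)[O:2][C@@H:4](C)[C:1](=C)N`. In the reactant `[H]/N=[C:9](/C)[C:1](=C)N`, C9 is the imine carbon, which also bears a methyl group, and C1 is its neighbour, bearing an amino group and a terminal methylene. In `C[CH:4]=[O:2]`, C4 is the aldehyde carbon with its methyl group and O2 is the carbonyl oxygen. In the product `[H]/N=[C:9](/C)[O:2][C@@H:4](C)[C:1](=C)N`, O2 and C4 stand between C9 and C1, so the aldehyde unit has been inserted where the old carbon-carbon bond was. The four labelled atoms are all that take part, and at the transition state they form a ring of four atoms.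

That leaves things the drawing cannot tell us. How long are the three forming and breaking bonds at the saddle point? Which of them has come furthest? How high is the barrier?

The RGD1 data set reports no path followed from this saddle point at a DFT level; it assigned the saddle point to this reaction with a trained classifier. The saddle point and the energies are the set's: electronic energies at B3LYP-D3/TZVP in the gas phase, each side as the set optimised it, each molecule on its own. Ours, at B3LYP-D3(BJ)/def2-SVP on the set's geometries, are the bond orders (Wiberg, IAO basis) and the IAO charges.

Take the geometry of the four-membered ring. The optimised saddle point shows lengths of 2.11 Å for C1-C4 and 1.59 Å for C9-O2 and 1.78 Å for C1-C9 at the transition state. Distances for different kinds of bond are awkward to set side by side, and the bond orders help here. On the two new bonds: the bond order of C9-O2 at the transition state, 0.68, is larger than that of C1-C4, 0.32. Counted as shares of each bond's own change, C9-O2 has made 63% of its change in bond order at the transition state, and C1-C4 has made 33% of its change in bond order. For the old carbon-carbon bond, C1-C9 has made 36% of its change in bond order. Setting the oxygen's new bond beside the breaking one, C9-O2 is further along than C1-C9 at the transition state. For the remaining pair, at the transition state, C1-C9 and C1-C4 are about equally far along. Does the saddle point look like one side or the other? Over all three, the three forming and breaking bonds have made 44% of their change in bond order on average at the transition state, and the saddle point is central.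

Now the energies. The calculation finds a barrier of 75.0 kcal/mol above the separate reactants. Comparing the two sides gives a reaction energy that comes to -15.6 kcal/mol. For the way back, pulling the aldehyde out again, there is a reverse barrier above the product that comes to 90.5 kcal/mol.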